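The forecaster saw the structures of the step and which bonds change. It saw no number of the calculation. The step as drawn is `C/[N+:3]([CH2-:8])=[CH:1]/C.CS[C:5]#[C:2]C>>CS[C:5]1=[C:2](C)[CH2:8][N:3](C)[C@@H:1]1C`.

The step drawn here, read from left to right, is a 1,3-dipolar cycloaddition of an azomethine ylide to an alkyne.

Partner A is `[CH2-:8]/[N+:3](C)=[CH:1]\C`, which bears C1, N3 and C8, and partner B is `C[C:2]#[C:5]SC`, which bears C2 and C5. In partner A, C1 and N3 each bear a methyl group, and C8 is a methylene end. The formal charges stand on N3, positive, and on C8, negative. In partner B, C2 bears a methyl group and C5 bears the methylthio group. Two bonds form, C1-C5 and C8-C2. The product holds a ring of five atoms: C1, N3, C8, C2 and C5.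

What should the transition state look like from these structures alone? The forecaster reasoned that the methylthio group should polarise the alkyne, but mistook C5 for the more electron-rich end, whereas π donation from the sulfur enriches the far carbon, C2. It reasoned that C8 should be the most nucleophilic site of partner A and that C1 should be the less nucleophilic end. The forecaster concluded that C8-C2 should be the shorter forming distance at the transition state and C1-C5 the longer one. The forecaster reasoned that the missing strong acceptor on the alkyne should tell on the barrier. It expected the energy released by the two new carbon-carbon bonds to push the transition state early, with both forming bonds still long.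

Is there one saddle point between the partners and the ring? The calculation locates a structure with a single imaginary frequency of 268i cm-1, and the path has a single stage.

Where do the forming bonds stand at that point? The optimised structure has C1-C5 measuring 2.57 Å at the transition state. The forecast of 2.50 Å for C1-C5 was 0.07 Å too short, which counts as a hit.

For the other pair of atoms, the saddle point shows C8-C2 measuring 2.43 Å. The forecast of 2.20 Å for C8-C2 was 0.23 Å too short.

The ring itself gives the scale for both distances, with C1-C5 measuring 1.52 Å at the product end of the path and C8-C2 measuring 1.51 Å. How is the motion across the saddle point shared out? C1-C5 makes up 32% of the stretching of the two forming bonds in the imaginary mode, and C8-C2 makes up 68% of the stretching of the two forming bonds in the imaginary mode.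

How far has the bonding changed? For this question, the bond orders are of Wiberg's kind, in the IAO basis and the charges are IAO charges, at B3LYP-D3(BJ)/def2-SVP. The older bonds of the two partners stand at a bond order of 1.35 for C1-N3 at the transition state, a bond order of 2.48 for C5-C2 and a bond order of 1.31 for C8-N3. The new bonds show a bond order of 0.17 for C1-C5 and a bond order of 0.23 for C8-C2. Measured against the ring, C1-C5 has covered 16% of the way to its product bond order, and C8-C2 has covered 22% of the way to its product bond order. On average the two forming bonds stand at 19% of their change in bond order. The blind forecast that the transition state would be early holds: the transition state is early.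

Which way does charge run between the partners? The frontier orbitals come first: the gap from the HOMO of partner B to the LUMO of partner A at B3LYP-D3(BJ)/def2-SVP, 6.0 eV, is larger than the gap from the HOMO of partner A to the LUMO of partner B at B3LYP-D3(BJ)/def2-SVP, 4.2 eV. At the saddle point itself, partner A has given up 0.19 e of charge at the transition state, and partner B has taken up 0.19 e of charge at the transition state.

What remains is the energy. Throughout this account, energies are given in electronic energy with zero-point energy at PBE0-D3(BJ)/def2-TZVP//B3LYP-D3(BJ)/def2-SVP in the gas phase and a barrier is counted from the complex of the two partners, unless something else is named. Reaching the saddle point takes work on each partner, and the electronic distortion energy of partner B at B3LYP-D3(BJ)/def2-SVP in the gas phase, 7.6 kcal/mol, is larger than that of partner A, 5.8 kcal/mol. Opposite that work stands an electronic interaction energy of -16.7 kcal/mol between the two distorted partners at the transition state at B3LYP-D3(BJ)/def2-SVP in the gas phase.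

Between the two ends of the path, the calculation places a reaction energy of -76.4 kcal/mol between the minima at the two ends of the path, in electronic energy with zero-point energy at PBE0-D3(BJ)/def2-TZVP//B3LYP-D3(BJ)/def2-SVP in the gas phase.

How high is the pass itself? The barrier in electronic energy with zero-point energy above the complex of the two partners in the gas phase, always with the saddle point and the minima on both sides as optimised at B3LYP-D3(BJ)/def2-SVP, comes to 5.2 kcal/mol at B3LYP-D3(BJ)/def2-SVP, 6.0 kcal/mol at B3LYP/6-31G(d), 4.0 kcal/mol at B3LYP-D3(BJ)/6-31G(d), 7.8 kcal/mol at ωB97X-D/def2-TZVP and 4.4 kcal/mol at PBE0-D3(BJ)/def2-TZVP. The blind forecast of 13.0 kcal/mol for the barrier in electronic energy with zero-point energy above the complex of the two partners at PBE0-D3(BJ)/def2-TZVP//B3LYP-D3(BJ)/def2-SVP in the gas phase was 8.6 kcal/mol too high.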